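`O=C(C(F)(F)F)[C:1]1=[C:4](c2ccccc2)[O:9][C:5](=[O:10])[C:8]1=[O:6]`

A phenyl group stands on C4 and a trifluoroacetyl group on C1 in the reaction as drawn, `O=C(C(F)(F)F)[C:1]1=[C:4](c2ccccc2)[O:9][C:5](=[O:10])[C:8]1=[O:6]>>[O+:10]#[C-:5].O=C(C(F)(F)F)[C:1]([C:4](c1ccccc1)=[O:9])=[C:8]=[O:6]`. As drawn, from left to right, this step is a loss of carbon monoxide from a furan-2,3-dione to an alpha-oxoketene. The reactant `[O:10]=[C:5]1[O:9][C:4](c2ccccc2)=[C:1](C(=O)C(F)(F)F)[C:8]1=[O:6]` contains a five-membered ring built from C1, C4, O9, C5 and C8, and no atom of this ring carries hydrogen. C1 and C4 share the carbon-carbon double bond of the ring. O9 is the ring oxygen, bonded to C4 and C5. C5 bears O10 as a carbonyl oxygen and forms an ester linkage with O9. C8 bears O6 as a ketone oxygen and stands between C1 and C5, which places two carbonyl carbons side by side. Two bonds break, O9-C5 and C5-C8, and C5 is the atom common to both. Bonded to O10 alone, C5 departs as `[C-:5]#[O+:10]`, drawn with a triple bond, a formal negative charge on C5 and a formal positive charge on O10. The ring is absent from the open-chain product `[O:6]=[C:8]=[C:1]([C:4](=[O:9])c1ccccc1)C(=O)C(F)(F)F`. O9-C4 rises to a double bond, which makes C4 the carbonyl carbon of a benzoyl group. C1-C4 drops to a single bond. C8-C1 rises to a double bond, and C1, C8 and O6 make up the ketene unit, with C8 bonded to two neighbours. C1 now carries the benzoyl and trifluoroacetyl groups. Barriers are told in electronic energy, at B3LYP-D3(BJ)/def2-SVP; every barrier is taken from the reactant at its lowest located minimum; every structure stays as optimised in the gas phase; a solvent model changes the energy alone. For this step a barrier of 30.4 kcal/mol in the gas phase stands beside one of 31.4 kcal/mol in a conductor-like polarizable continuum model of toluene; the shift with the change of medium is +1.0 kcal/mol. With 368 steps of this class counted, the same change of medium shifts the barrier by +1.7 kcal/mol in the median, and by +0.9 kcal/mol to +2.0 kcal/mol in eight of ten; this step belongs to those counted and lies within that span. Turning to a further step of this class, the barrier in the gas phase plus 1.7 kcal/mol serves as the estimate of the one in the conductor-like model of toluene; the margin on that is 0.8 kcal/mol, the farthest that the span runs from its median; what the margin covers is the shift's spread among the counted steps, not a model's error. With this step's own numbers the rule reads 30.4 kcal/mol plus 1.7 kcal/mol, or 32.1 kcal/mol; the barrier computed in the conductor-like model of toluene is 31.4 kcal/mol; the gap, 0.7 kcal/mol, lies inside the margin; without the 1.7 kcal/mol of the rule the gap is 1.0 kcal/mol.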